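Let us start with what is drawn on the board. The reactant is `[CH3:8][c:7]1[cH:2]c(N)c[o:3]1`, a five-membered ring with one oxygen, O3. C7 sits next to O3 and carries the methyl carbon C8. Its other ring neighbour, C2, carries a hydrogen, and the carbon beyond C2 bears the amino group. With labels the step reads `Nc1c[o:3][c:7]([CH3:8])[cH:2]1>>NC1=C[O+:3]=[C-:7][C@@H:2]1[CH3:8]`. In the product `[CH3:8][C@H:2]1[C-:7]=[O+:3]C=C1N` the methyl group stands on C2, which now has four substituents and is a stereocentre. C7 is left with only two neighbours, O3 and C2, and is drawn with a negative formal charge beside a positively charged O3. So C8-C2 forms and C8-C7 breaks, and the three atoms C8, C7 and C2 make up the three-membered ring of the transition state.

What would one expect from these drawings alone? The forecaster reasoned that the ring would give up its delocalisation and that a two-coordinate carbon would be left behind, so the product should lie well above the reactant. From that it expected a late transition state, one that would look like the product. The forecaster pictured the methyl carbon bridging C7 and C2, and it thought that both partial bonds would be coupled through that one three-centre arrangement, so neither should run away from the other. It also expected a single smooth rise and fall, since the migrating group would have nowhere to pause. Adding the cost of the lost delocalisation, the divalent carbon and the migration of a saturated carbon, the forecaster expected a very high barrier.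

Now we walk along the path. We note two conventions on the board: barriers are counted from the minimum at the reactant end of the path; unless something else is named they are given in electronic energy, in the gas phase, at B3LYP-D3(BJ)/def2-SVP, and bond orders are Wiberg bond orders in the IAO basis.

We stop on the way and look at where C8 stands relative to its two ring partners: 24% into the stretch of the path in which the bonds change, the electronic energy at B3LYP-D3(BJ)/def2-SVP in the gas phase stands at 75.4 kcal/mol above the minimum at the reactant end of the path; C8-C2 is 2.08 Å long (bond order 0.17), C8-C7 is 1.70 Å long (0.84).

Next we go on to the top region and ask the same of the two distances and their bond orders. There, 49% into that stretch the energy stands at 88.1 kcal/mol; C8-C2 is 1.87 Å long (bond order 0.54), C8-C7 is 1.89 Å long (0.47).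

Where does the saddle point lie in the stretch? The calculation says that the transition state comes at 48% of the stretch of the path in which the bonds change. On its position, the blind forecast that the transition state would be late does not hold: judged by how far the bond changes have come, the transition state is central.

How do the two bonds to C8 stand there? According to the calculation, at the transition state, C8-C7 and C8-C2 are about equally far along. On the sequence, the blind forecast that the two bonds would change together along the path is left without a verdict here.

And the form of the profile between the two ends? Here the forecast that the path would run in one stage holds: the path has a single stage.

That leaves the height of the climb. The calculation gives a barrier of 88.1 kcal/mol in electronic energy above the minimum at the reactant end of the path at B3LYP-D3(BJ)/def2-SVP in the gas phase. With the second functional on the same geometries it gives a barrier of 83.2 kcal/mol in electronic energy above the minimum at the reactant end of the path at ωB97M-V/def2-TZVP//B3LYP-D3(BJ)/def2-SVP in the gas phase. On the height, the blind forecast of 68.0 kcal/mol for the barrier in electronic energy above the minimum at the reactant end of the path at B3LYP-D3(BJ)/def2-SVP in the gas phase came out 20.1 kcal/mol too low.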